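What the forecaster had to go on: the structures, the bonds that change, the level, the medium and the question asked. What it lacked: every number of the calculation. So start from the drawing, as it did.

The step as drawn: `C=CC[N:8]=[N+:6]=[N-:3].CCOC[C:1]#[CH:9]>>C=CC[n:8]1[n:6][n:3][c:1](COCC)[cH:9]1`. As drawn, from left to right, this step is a 1,3-dipolar cycloaddition of an azide to an alkyne. Partner A is `C=CC[N:8]=[N+:6]=[N-:3]`, which bears N3, N6 and N8, and partner B is `[CH:9]#[C:1]COCC`, which bears C1 and C9.

Reading the atoms off: N8 carries the chain that ends in a carbon-carbon double bond, N6 is the middle nitrogen and N3 is the end nitrogen. C9 is the terminal alkyne carbon with its hydrogen, and C1 carries the ethoxymethyl group. Two bonds form, N8-C9 and N3-C1, and the drawn product closes a five-membered ring of N8, N6, N3, C1 and C9.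

The forecaster reasoned that neither partner was electronically activated. It thought the barrier would come mainly from bending the linear azide and the linear alkyne toward the ring. The forecaster judged that the ethoxymethyl group on C1 would be only weakly donating and would leave the triple bond almost unpolarised. It expected the two forming bonds to be of comparable length. It also expected N3-C1 to be slightly the longer of the two, because the ethoxymethyl group should get in the way of the incoming N3. The forecaster pictured both partners as only partly bent at the transition state. It concluded that the transition state would be central.

Now the calculation, starting with the geometry. The optimised transition state has an N8-C9 distance of 2.17 Å at the transition state. The forecast of 2.15 Å for N8-C9 proved 0.02 Å too short, which counts as a hit. The same structure has an N3-C1 distance of 2.20 Å. The forecast of 2.25 Å for N3-C1 proved 0.05 Å too long, which counts as a hit. The finished ring has an N8-C9 distance of 1.36 Å at the product end of the path and an N3-C1 distance of 1.37 Å.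

Before any energy, a note to self: unless the sentence names something else, read every energy as electronic energy at ωB97M-V/def2-TZVP on geometries from B3LYP-D3(BJ)/def2-SVP in the gas phase and every barrier as measured from the complex of the two partners.

Orbitals to begin with. Partner A has the HOMO of partner A at -7.1 eV at B3LYP-D3(BJ)/def2-SVP and the LUMO of partner A at -0.8 eV at B3LYP-D3(BJ)/def2-SVP. Partner B has the HOMO of partner B at -7.2 eV at B3LYP-D3(BJ)/def2-SVP and the LUMO of partner B at 0.6 eV at B3LYP-D3(BJ)/def2-SVP. The gap from the HOMO of partner A to the LUMO of partner B at B3LYP-D3(BJ)/def2-SVP, 7.7 eV, is larger than the gap from the HOMO of partner B to the LUMO of partner A at B3LYP-D3(BJ)/def2-SVP, 6.5 eV.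

Then the cost of getting the two partners into shape for the transition state. The electronic distortion energy of partner A at B3LYP-D3(BJ)/def2-SVP in the gas phase, 18.0 kcal/mol, is larger than that of partner B, 7.9 kcal/mol. The 18.0 kcal/mol of electronic energy to distort partner A, the 7.9 kcal/mol of electronic energy to distort partner B and the electronic interaction energy of -12.9 kcal/mol between them add up to the barrier of 13.0 kcal/mol in electronic energy above the separated molecules at B3LYP-D3(BJ)/def2-SVP in the gas phase.

The number to hold on to for this step is a 21.3 kcal/mol barrier at ωB97M-V/def2-TZVP//B3LYP-D3(BJ)/def2-SVP in the gas phase, in electronic energy, above the complex of the two partners. The blind forecast of 25.0 kcal/mol for the barrier in electronic energy above the complex of the two partners at ωB97M-V/def2-TZVP//B3LYP-D3(BJ)/def2-SVP in the gas phase proved 3.7 kcal/mol too high. The path as a whole comes with a -73.4 kcal/mol reaction energy at ωB97M-V/def2-TZVP//B3LYP-D3(BJ)/def2-SVP in the gas phase, in electronic energy, between the minima at the two ends of the path.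

Last question: how far have the bonds come at the transition state? Convention for this part: bond orders are Wiberg bond orders in the IAO basis and charges are IAO charges, at B3LYP-D3(BJ)/def2-SVP. The two new contacts show an N8-C9 bond order of 0.28 at the transition state and an N3-C1 bond order of 0.28. The bonds carried over from the partners show an N8-N6 bond order of 1.46, an N6-N3 bond order of 2.12 and a C9-C1 bond order of 2.54. N8-C9 has covered 22% of the way to its product bond order, and N3-C1 has covered 21% of the way to its product bond order. The two forming bonds have made 22% of their change in bond order on average, with a synchronicity of 0.98 at the transition state. Along the path the bonds change in one stage, and along the path N8-C9 and N3-C1 change together. The blind forecast that the transition state would be central does not hold: this is an early transition state.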